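The forecaster had the structures, the bonds that change, the level and the medium. It had no number from the calculation, neither an energy nor a length nor a charge. The reaction before it was `[N-:2]=[N+:5]=[O:3].C[C:7]#[C:6]c1ccc(F)cc1>>C[c:7]1[n:2][n:5][o:3][c:6]1-c1ccc(F)cc1`. As drawn, from left to right, this step is a 1,3-dipolar cycloaddition of nitrous oxide to an alkyne. Partner A is `[N-:2]=[N+:5]=[O:3]`, which bears N2, O3 and N5, and partner B is `C[C:7]#[C:6]c1ccc(F)cc1`, which bears C6 and C7.

What can be read off the drawing? In partner A the chain runs from N2 through N5 to O3. In partner B, C7 carries the methyl group and C6 carries the fluorophenyl ring. Two bonds form, N2-C7 and O3-C6. The product is a five-membered ring of three heteroatoms and two carbons, with the methyl group and the fluorophenyl ring on neighbouring carbons.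

Which of the two new bonds should be the shorter at the transition state? The forecaster reasoned that N2 would reach for C7 first. It expected positive character to build on C6 as that bond developed. The fluorophenyl ring should delocalise that character, and the oxygen end could then lag. The forecaster concluded that the nitrogen-carbon bond would be the shorter one and the oxygen-carbon bond noticeably longer.

How far along should the saddle point stand? The forecaster reasoned that the reaction would be strongly exergonic while the dipole would be unreactive. It pictured forming bonds that were still long and an alkyne that had begun to bend. It concluded that the transition state should be central.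

How high should the barrier be? The forecaster reasoned that partner A would be a very reluctant dipole. It thought the terminal nitrogen weakly nucleophilic and the oxygen end poorly suited to bond formation. It argued that a great deal of the stabilisation of partner A would have to be surrendered before the new ring paid anything back. It expected the cost of bringing two molecules together to put the free-energy barrier well above the enthalpic one.

Now to the calculation. The path has a single stage, and its saddle point has a single imaginary frequency of 465i cm-1.

The two new bonds come next. The optimised structure has an N2-C7 distance of 2.01 Å at the transition state. The forecast of 2.05 Å for N2-C7 was 0.04 Å too long, which counts as a hit. The oxygen end of the new ring shows an O3-C6 distance of 2.21 Å. The forecast of 2.35 Å for O3-C6 was 0.14 Å too long, which counts as a hit. In the finished ring the two bonds stand at an N2-C7 distance of 1.38 Å at the product end of the path and an O3-C6 distance of 1.34 Å. N2-C7 makes up 67% of the stretching of the two forming bonds in the imaginary mode, and O3-C6 makes up 33% of the stretching of the two forming bonds in the imaginary mode.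

How far have the bonds come at that point? The bond orders are of Wiberg's kind, in the IAO basis and the charges are IAO charges, at B3LYP-D3(BJ)/def2-SVP. The two new bonds carry a bond order of 0.38 for N2-C7 at the transition state and a bond order of 0.25 for O3-C6. The bonds that the partners bring along stand at a bond order of 1.43 for O3-N5, a bond order of 2.11 for N5-N2 and a bond order of 2.36 for C6-C7. N2-C7 stands at 30% of its change in bond order, and O3-C6 stands at 21% of its change in bond order. On average the two forming bonds stand at 26% of their change in bond order. The blind forecast that the transition state would be central does not hold: the transition state is early.

Which orbitals face each other across the two partners? Partner B offers the HOMO of partner B at -6.2 eV at B3LYP-D3(BJ)/def2-SVP, and partner A offers the LUMO of partner A at -0.5 eV at B3LYP-D3(BJ)/def2-SVP. The gap from the HOMO of partner B to the LUMO of partner A at B3LYP-D3(BJ)/def2-SVP, 5.7 eV, is smaller than the gap from the HOMO of partner A to the LUMO of partner B at B3LYP-D3(BJ)/def2-SVP, 8.5 eV. Partner B has given up 0.12 e of charge at the transition state, and partner A has taken up 0.12 e of charge at the transition state.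

What does it cost to bring the partners into that shape? The level is ωB97M-V/def2-TZVP//B3LYP-D3(BJ)/def2-SVP in the gas phase, the energies are given in free energy (harmonic, 1 M) and a barrier is counted from the separated molecules, unless something else is named. The electronic distortion energy of partner B at B3LYP-D3(BJ)/def2-SVP in the gas phase, 11.7 kcal/mol, is smaller than that of partner A, 29.9 kcal/mol. Set against this stands an electronic interaction energy of -17.1 kcal/mol between the two distorted partners at the transition state at B3LYP-D3(BJ)/def2-SVP in the gas phase. The climb in electronic energy comes out as a 24.6 kcal/mol barrier at B3LYP-D3(BJ)/def2-SVP in the gas phase, in electronic energy, above the separated molecules.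

Where does the step end? The step as drawn comes with a reaction energy of -30.4 kcal/mol at ωB97M-V/def2-TZVP//B3LYP-D3(BJ)/def2-SVP in the gas phase, in free energy (harmonic, 1 M), between the separate, relaxed molecules of the two sides.

Last comes the barrier in free energy, taken at five levels. The barrier in free energy (harmonic, 1 M) above the separated molecules in the gas phase, always with the saddle point and the minima on both sides as optimised at B3LYP-D3(BJ)/def2-SVP, comes to 34.9 kcal/mol at B3LYP-D3(BJ)/def2-SVP, 40.6 kcal/mol at M06-2X/6-311+G(d,p), 39.0 kcal/mol at M06-2X/6-31G(d), 39.9 kcal/mol at ωB97X-D/def2-SVP and 40.4 kcal/mol at ωB97M-V/def2-TZVP. The blind forecast of 39.0 kcal/mol for the barrier in free energy (harmonic, 1 M) above the separated molecules at ωB97M-V/def2-TZVP//B3LYP-D3(BJ)/def2-SVP in the gas phase was 1.4 kcal/mol too low, which counts as a hit.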